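`COC(OC)[C@H:3]1[O:4][C:1](=O)[C:9]1(C)C>>COC(OC)[CH:3]=[C:9](C)C.O=[C:1]=[O:4]`

`C[C:9]1(C)[C:1](=O)[O:4][C@@H:3]1c1ccoc1>>C[C:9](C)=[CH:3]c1ccoc1.O=[C:1]=[O:4]`

Each of the two reactions drawn here, read from left to right, is a loss of carbon dioxide from a beta-lactone ([2+2] cycloreversion to an alkene).

Common to the dimethoxymethyl member and the 3-furyl member is the ring itself, a four-membered lactone. Its atoms run C1, O4, C3, C9 and back to C1: C1 is the carbonyl carbon, O4 the ring oxygen, C9 the carbon with two methyl groups, and C3 the carbon with one hydrogen and the group that varies. In both reactions, C9-C1 breaks and C3-O4 breaks. C9-C3 rises to a double bond, and O4-C1 rises to a double bond. No new bond joins atoms that are separate in the reactant. The one change is the group on C3. In the dimethoxymethyl member, that group is a carbon bearing one hydrogen and two methoxy groups; in the 3-furyl member, it is a furan ring, bound through a ring carbon that is not adjacent to the ring oxygen. Each group therefore sits directly on a reacting atom, and its own bond to C3 is drawn alike on both sides. The products are carbon dioxide, built from C1, O4 and the carbonyl oxygen, and an alkene spanning C3 and C9 that keeps the varied group on C3 and the two methyl groups on C9.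

No lower barrier is named where the two lie within 1.0 kcal/mol; each structure is the one optimised in the gas phase, with the solvent model added by a single-point calculation; either member's barrier starts from the reactant at its lowest located minimum; every barrier below is an electronic energy at B3LYP-D3(BJ)/def2-SVP. For the dimethoxymethyl member the barrier in the gas phase is 40.3 kcal/mol, for the 3-furyl member it is 32.6 kcal/mol: the 3-furyl member has the lower barrier, by 7.7 kcal/mol. The dimethoxymethyl member's barrier stands at 39.3 kcal/mol and the 3-furyl member's at 29.4 kcal/mol in a conductor-like polarizable continuum model of toluene; the gap is 9.9 kcal/mol, and the lower barrier is the 3-furyl member's. Set against the gas phase, the conductor-like model of toluene moves the dimethoxymethyl member's barrier by -1.0 kcal/mol and the 3-furyl member's by -3.2 kcal/mol: the gap (the 3-furyl member's barrier less the dimethoxymethyl member's) goes from -7.7 kcal/mol to -9.9 kcal/mol and so moves by 2.2 kcal/mol. Over 196 counted pairs, made of 106 reactions of this class, the sizes of the moves have these medians: 2.2 kcal/mol for a barrier, 0.8 kcal/mol for a gap; for eight of ten gaps the move is 1.6 kcal/mol or less; where the gap is called in the gas phase, in 151 pairs, the order holds in the conductor-like model of toluene in 145, turns in none and is too close to call in 6; the count takes in this pair too. For a further pair of this class, the gap in the gas phase stands for the gap in the conductor-like model of toluene, give or take 1.6 kcal/mol in eight cases of ten; the barriers themselves move at least twice as far: 2.2 kcal/mol in the median against 0.8 kcal/mol; how true the continuum model is lies outside these numbers. Worked on this pair: a move of 2.2 kcal/mol, beyond the allowance of 1.6 kcal/mol; the 3-furyl member has the lower barrier in the gas phase and in the conductor-like model of toluene alike: the order holds.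

How often such an estimate holds was counted on some computed cases of the class; for further cases it may hold less often.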